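`[CH2:4]1[N:6]([CH2:2]C1)[C:1]([C@@H:3]([NH:7]C(C)=O)[C@@H]1[C@@H](N=C(N)N)C[C@@H](C1)C(=O)O)=[O:5]`

This molecule holds a cyclopentane ring and an azetidine ring, joined through a chain: a carbon of the cyclopentane bonds to C3, C3 bonds to the carbonyl carbon C1, and C1 bonds to the azetidine nitrogen N6. The cyclopentane also carries a carboxylic acid and a guanidine, and C3 carries the acetylated nitrogen N7.

`[CH2:4]1[N:6]([CH2:2]C1)[C:1]([C@@H:3]([NH:7]C(C)=O)[C@@H]1[C@@H](N=C(N)N)C[C@@H](C1)C(=O)O)=[O:5]`

The moving part is C1-N6, with O5 on C1 and the ring carbons C2 and C4 on N6. No bond forms or breaks: this is a rotation around the bond from carbon to nitrogen of a tertiary amide. The side of O5 is held by C2 at the outset and by C4 at the finish. Both geometries and energies were produced by OrbMol v2, a neural network potential.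

The forecaster began at the azetidine: the squeezed angle at N6 pushed that nitrogen toward a pyramid, its lone pair then gave less to the carbonyl than in an open dialkyl amide, and the barrier was judged to sit somewhat under that of an ordinary tertiary amide. The small ring pinned back C2 and C4, which clashed only mildly with O5 and with the branched C3, and the bulky group on C3 was credited with just a small further reduction. At the transition state the forecaster pictured N6 fully pyramidal, with its lone pair roughly in the carbonyl plane and pointing toward the hydrogen on N7 for a weak stabilising contact. The passage with that lone pair on the side of O5 was judged disfavoured by repulsion, so the path was sent toward the side facing C3. In the gas phase the guanidine and the acid were thought able to hydrogen bond to O5, strengthening the amide at the start and partly offsetting the reduction, though that contact was taken to last through the turn. With conjugation gone at the transition state, C1-N6 was pictured stretching to a single bond, held back a little by the ring nitrogen's tighter hold on its outward bond.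

At the outset C1-N6 is 1.34 Å, at the top 1.43 Å, at the finish 1.33 Å. The total of the bond angles around N6 moves from 359° through about 320° at the top to 359°. C1-O5 is 1.23 Å at the outset, 1.21 Å at the top and 1.23 Å at the finish. C1-C3 is 1.52 Å at all three points. The torsion O5-C1-N6-C4 reads 40° at the top, against about 180° at the outset and about -10° at the finish. At the top the dihedral angle O5-C1-N6-C2 comes to -62°; it is about -10° at the outset and about 180° at the finish. At the top both groups on N6 lean toward O5, one on each face of the carbonyl plane. C3-C1 turns as well on the way. At the outset the torsion angle N7-C3-C1-O5 is about -45°, at the top -4°, at the finish about -45°. At the top N7 thus lies beside O5 and away from N6, so the guess of a contact between the N6 lone pair and the hydrogen on N7 did not hold on this path.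

Barriers count from the starting minimum, in gas-phase electronic energy. The path from the outset to the finish crosses an 18.3 kcal/mol barrier. The path was traced from a single starting conformer. The end lies at 0.0 kcal/mol against the start, which counts as level. The potential was fitted to ωB97M-V/def2-TZVPD. On the barrier the forecaster said 13.0 kcal/mol, which is 5.3 kcal/mol too low. Just one of the two paths over the top was calculated. The forecast of 1.44 Å for the axis at the transition state was 0.01 Å too long.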